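Student: In `CC(=O)[C:9]#[N+:8][O-:4].CO[C:5]#[C:2]C>>CO[c:5]1[o:4][n:8][c:9](C(C)=O)[c:2]1C`, which has come furthest at the transition state, the new bond between the nitrile oxide carbon and the methyl-bearing alkyne carbon, or the one between the oxide oxygen and the methoxy-bearing alkyne carbon?

Tutor: As drawn, an acetyl-substituted nitrile oxide, `CC(=O)[C:9]#[N+:8][O-:4]`, meets an alkyne with a methyl group at one end and a methoxy group at the other, `CO[C:5]#[C:2]C`. Two bonds form, C9-C2 and O4-C5, and they close the isoxazole ring of `CO[c:5]1[o:4][n:8][c:9](C(C)=O)[c:2]1C`. For the reactant end, where the path begins, the two partners lie side by side in one complex.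

Bond by bond, the Wiberg order (IAO basis, at B3LYP-D3(BJ)/def2-SVP) at the reactant end of the path, then at the transition state, then at the product end: C9-C2 0.00, 0.33, 1.23; O4-C5 0.00, 0.08, 1.11; N8-O4 1.48, 1.43, 1.05; C9-N8 2.28, 1.99, 1.55; C2-C5 2.66, 2.35, 1.47.

C9 is the nitrile oxide carbon next to the acetyl group, C2 the alkyne carbon with the methyl group; O4 is the oxide oxygen and C5 the alkyne carbon with the methoxy group. To your question the computed orders reply that among the bonds that form or break the one furthest along at the transition state is C9-C2, which forms, at 27% of its change in bond order; the one least far along is O4-C5, which forms, at 7%. Over the bonds that form or break (C9-C2 and O4-C5), and not over those that only change their order, the synchronicity at the transition state comes to 0.40; at 1 all of them would have gone through the same share of their change in bond order.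

Atom by atom, the IAO charge, at B3LYP-D3(BJ)/def2-SVP, in e at the reactant end of the path, the transition state, the product end: C9 -0.06, -0.04, 0.05; N8 0.32, 0.19, -0.15; O4 -0.34, -0.37, -0.18; C2 -0.13, -0.10, -0.10; C5 0.10, 0.19, 0.37.

N8 is the nitrogen of the nitrile oxide, drawn with a formal positive charge between C9 and O4, and among the labelled atoms N8 has become more negative by 0.13 e on the way to the transition state, more than any other. Most of the shift in charge on the labelled atoms comes after the transition state. Reactant end of the path, transition state, product end: in that order, the sum of the Wiberg orders of the changing bonds that end at one atom: N8 (N8-O4 and C9-N8): 3.76, 3.42, 2.60, the transition state's neither the lowest nor the highest of the three by as much as 0.10.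

For the closing of the ring at C9-C2 and O4-C5 the calculation gives an 18.7 kcal/mol barrier in electronic energy above the complex of the two partners at ωB97M-V/def2-TZVP//B3LYP-D3(BJ)/def2-SVP in the gas phase.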